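`N#Cc1ccc([N:8]=[N+:6]=[N-:4])cc1.CO[C:5](C)=[CH2:1]`

Start with a ring of five atoms: N8, N6 and N4 from one molecule, C1 and C5 from the other. Here is the step as drawn: `N#Cc1ccc([N:8]=[N+:6]=[N-:4])cc1.CO[C:5](C)=[CH2:1]>>CO[C@@:5]1(C)[N:4]=[N:6][N:8](c2ccc(C#N)cc2)[CH2:1]1`. As drawn, from left to right, this step is a 1,3-dipolar cycloaddition of an azide to an alkene.

Take the two partners in turn. The azide, `N#Cc1ccc([N:8]=[N+:6]=[N-:4])cc1`, carries a benzene ring on N8, with a cyano group at the opposite ring position. The alkene, `[CH2:1]=[C:5](C)OC`, has a methylene end, C1, and at C5 a methoxy group and a methyl group. What must change? You can read it off the drawing. N8-C1 forms and N4-C5 forms, which makes two new bonds. C1-C5 drops to a single bond, and N8-N6 drops to a single bond. The product, `CO[C@:5]1(C)[CH2:1][N:8](c2ccc(C#N)cc2)[N:6]=[N:4]1`, is a five-membered ring holding N4, N6, N8, C1 and C5.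

Now, how high is the barrier? That sounds like one question, but you will meet several numbers for one saddle point, all of them correct. So what does each number refer to? How far does it move when the method changes and the structures stay put? And where does the step lead?

One convention comes before any energy: here the level is ωB97M-V/def2-TZVP//B3LYP-D3(BJ)/def2-SVP in the gas phase, energies are told in electronic energy and a barrier is measured from the separated molecules, save where something else is named. On that footing, the saddle point carries a barrier of 26.3 kcal/mol in electronic energy above the separated molecules at ωB97M-V/def2-TZVP//B3LYP-D3(BJ)/def2-SVP in the gas phase.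

Is that the whole story of the barrier? Look at the other methods on the same structures. Keeping the structures of the saddle point and of the minima on both sides as B3LYP-D3(BJ)/def2-SVP gave them, the barrier in electronic energy above the separated molecules in the gas phase is 19.0 kcal/mol at B3LYP-D3(BJ)/def2-SVP, 24.0 kcal/mol at B3LYP/6-31G(d), 25.2 kcal/mol at M06-2X/6-311+G(d,p), 24.8 kcal/mol at ωB97X-D/6-311+G(d,p) and 26.3 kcal/mol at ωB97M-V/def2-TZVP.

Now take the method that produced the geometries as your reference. How far does each of the others stand from it? Go through them one at a time. First, from B3LYP-D3(BJ)/def2-SVP to B3LYP/6-31G(d)//B3LYP-D3(BJ)/def2-SVP the barrier, counted from the separated molecules, rises by 5.0 kcal/mol; both barriers are in electronic energy in the gas phase. Next in line, from B3LYP-D3(BJ)/def2-SVP to M06-2X/6-311+G(d,p)//B3LYP-D3(BJ)/def2-SVP the barrier, counted from the separated molecules, rises by 6.2 kcal/mol; both barriers are in electronic energy in the gas phase. And for the third, from B3LYP-D3(BJ)/def2-SVP to ωB97X-D/6-311+G(d,p)//B3LYP-D3(BJ)/def2-SVP the barrier, counted from the separated molecules, rises by 5.8 kcal/mol; both barriers are in electronic energy in the gas phase.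

Where does the step lead, then? You are looking at the five-membered ring again.

The step shows a reaction energy of -22.5 kcal/mol in electronic energy between the minima at the two ends of the path at B3LYP-D3(BJ)/def2-SVP in the gas phase.

It also shows a reaction energy of -28.0 kcal/mol in electronic energy between the minima at the two ends of the path at ωB97M-V/def2-TZVP//B3LYP-D3(BJ)/def2-SVP in the gas phase.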